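Which bonds have to be made and broken in `C/[C:5]([CH-:6][N+:4]#[C:1]c1ccccc1)=[N:2]\C1CC1>>C[c:5]1[cH:6][n:4][c:1](-c2ccccc2)[n:2]1C1CC1`? C1-N2 forms, and that is the one new bond. Nothing is drawn as breaking outright, yet other bonds change as well: C6-C5 rises to a double bond, C5-N2 drops to a single bond, and C1-N4 is drawn as a triple bond in the reactant. On the left stand two formal charges, minus on C6 and plus on N4. The product is neutral and carries a five-membered ring, with a phenyl group on one carbon and a cyclopropyl group on one nitrogen. As drawn, from left to right, this step is a ring closure of a C-imidoyl nitrile ylide to an imidazole.

How high is the barrier of this step, then? And when one saddle point can be quoted as several numbers, all correct, which number do you mean? Which kind of energy do you take, and from which point do you count? Let us fix a convention and then walk through the alternatives one at a time. Unless something else is named, barriers are counted from the reactant at its lowest located minimum and given in electronic energy, in the gas phase, at ωB97M-V/def2-TZVP//B3LYP-D3(BJ)/def2-SVP. For this step the calculation gives a 1.6 kcal/mol barrier above the reactant at its lowest located minimum, in electronic energy at ωB97M-V/def2-TZVP//B3LYP-D3(BJ)/def2-SVP in the gas phase.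

Now go from one kind of energy to the next. Take in the zero-point energy and you reach a 1.4 kcal/mol barrier above the reactant at its lowest located minimum, in electronic energy with zero-point energy at ωB97M-V/def2-TZVP//B3LYP-D3(BJ)/def2-SVP in the gas phase. What is the next kind? The enthalpy of activation is the heat needed, at constant pressure, to carry the reactant to the transition state. For this saddle point you read a 0.9 kcal/mol barrier above the reactant at its lowest located minimum, in enthalpy at ωB97M-V/def2-TZVP//B3LYP-D3(BJ)/def2-SVP in the gas phase. Free energy comes next, and there you find a 2.5 kcal/mol barrier above the reactant at its lowest located minimum, in free energy (harmonic, 1 atm) at ωB97M-V/def2-TZVP//B3LYP-D3(BJ)/def2-SVP in the gas phase. How does that move look at the level of the geometries? Going from electronic energy to free energy (harmonic, 1 atm) at B3LYP-D3(BJ)/def2-SVP in the gas phase moves the barrier, counted from the reactant at its lowest located minimum, by 0.9 kcal/mol: the two values count as about the same. Treat the low modes differently and the figure is a 2.2 kcal/mol barrier above the reactant at its lowest located minimum, in free energy (low modes after Grimme, 1 atm) at ωB97M-V/def2-TZVP//B3LYP-D3(BJ)/def2-SVP in the gas phase. Last comes the standard state. For the harmonic free energy you get a 2.5 kcal/mol barrier above the reactant at its lowest located minimum, in free energy (harmonic, 1 M) at ωB97M-V/def2-TZVP//B3LYP-D3(BJ)/def2-SVP in the gas phase. With the low modes treated as before, you arrive at a 2.2 kcal/mol barrier above the reactant at its lowest located minimum, in free energy (low modes after Grimme, 1 M) at ωB97M-V/def2-TZVP//B3LYP-D3(BJ)/def2-SVP in the gas phase.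

From where is the barrier counted? All of these numbers start at the reactant at its lowest located minimum. The path itself starts at a minimum of its own, at its reactant end, and you can count from that point too. The count from there brings you to a 1.0 kcal/mol barrier above the minimum at the reactant end of the path, in electronic energy at ωB97M-V/def2-TZVP//B3LYP-D3(BJ)/def2-SVP in the gas phase.

Where does the step lead? The path has a reaction energy that comes to -57.7 kcal/mol between the minima at the two ends of the path, in electronic energy at B3LYP-D3(BJ)/def2-SVP in the gas phase. The step shows a reaction energy that comes to -65.2 kcal/mol between the minima at the two ends of the path, in electronic energy at ωB97M-V/def2-TZVP//B3LYP-D3(BJ)/def2-SVP in the gas phase.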